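The 1,3-dioxolan-2-yl member is `[BH3-:9][NH3+:8].C/[N:1]=[CH:6]/CC1OCCO1>>[BH2:9][NH2:8].C[NH:1][CH2:6]CC1OCCO1`, and the difluoromethyl member is `[BH3-:9][NH3+:8].C/[N:1]=[CH:6]/CC(F)F>>[BH2:9][NH2:8].C[NH:1][CH2:6]CC(F)F`. Taken from left to right as drawn, the one reaction is a transfer of two hydrogens from an amine borane to an imine and so is the other.

The single change between the two structures is one group on the imine: the 1,3-dioxolan-2-yl member carries a 1,3-dioxolan-2-yl group where the difluoromethyl member carries a difluoromethyl group. The former group is a five-membered ring with two oxygens, attached through the carbon between them; the latter is one carbon bearing two fluorines and a hydrogen. In both members the left-hand side holds the amine borane, with H9 on B9 and H8 on N8, and the imine, with its double bond between N1 and C6. The right-hand side holds the boron-nitrogen product, which lacks H9 and H8, and an amine in which N1 carries the former H8 and C6 carries the former H9. Bonds H8-N1 and H9-C6 are new on the right-hand side, whereas H8-N8 and B9-H9 are lost; C6-N1 drops to a single bond, and the formal charges drawn on B9 and N8 are gone. On each side the changed group is attached to a methylene carbon that is itself bonded to C6, so one carbon separates the group from C6.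

What is compared throughout is the electronic reaction energy in the gas phase; reaction energies are ranked with their signs, the more negative being the lower, and not ranked at 1.0 kcal/mol or less apart; at neither level is a structure relaxed again: reactants and products stand as optimised at B3LYP-D3(BJ)/def2-SVP; both reaction energies are defined alike: the difference between the separate, relaxed molecules of the two sides, with the left-hand side subtracted. Taken at B3LYP/def2-SVP, the reaction energy is -27.3 kcal/mol in the 1,3-dioxolan-2-yl member's case and -28.5 kcal/mol in the difluoromethyl member's, so that the difluoromethyl member lies 1.2 kcal/mol lower. At B3LYP-D3(BJ)/def2-SVP the 1,3-dioxolan-2-yl member shows a reaction energy of -27.9 kcal/mol, the difluoromethyl member one of -28.8 kcal/mol; the two differ by 0.9 kcal/mol: too close to call. Subtracting the 1,3-dioxolan-2-yl member's reaction energy from the difluoromethyl member's gives the energy of a formal exchange: the difluoromethyl member's reaction forwards, the 1,3-dioxolan-2-yl member's backwards. As the level changes, the 1,3-dioxolan-2-yl member's reaction energy shifts by -0.6 kcal/mol, the difluoromethyl member's by -0.3 kcal/mol; the difference was -1.2 kcal/mol and becomes -0.9 kcal/mol: a change of 0.3 kcal/mol. Within the class (151 counted pairs from 125 reactions), the median sizes are 0.3 kcal/mol for the shift of a reaction energy and 0.2 kcal/mol for the change of a difference; in eight pairs out of ten the change stays at 0.7 kcal/mol or less; ranking is possible at B3LYP/def2-SVP for 97 pairs: at B3LYP-D3(BJ)/def2-SVP the ranking comes out the same in 89, opposite in none, too close to call in 8; this pair is part of that count. Looking ahead to the next pair of this class, carry the difference at B3LYP/def2-SVP over unchanged; eight times out of ten the difference at B3LYP-D3(BJ)/def2-SVP lies within 0.7 kcal/mol of that; of the 97 ranked pairs the ranking survives in 89; the 0.2 kcal/mol of a difference compares with 0.3 kcal/mol for a reaction energy on its own: larger, though not double; the counts compare one setting with the other and give no verdict on either level. Carried over unchanged, this pair's difference would be off by 0.3 kcal/mol, within the 0.7 kcal/mol allowed; the difluoromethyl member lies lower at B3LYP/def2-SVP, while at B3LYP-D3(BJ)/def2-SVP no lower member can be named.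

How often such an estimate holds was counted on some computed cases of the class; for further cases it may hold less often.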